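Let us put the step on the board and read off the bonds: `C/[C:9](O)=[CH:1]\O[CH2:7]C.[NH:6]=[CH2:4]>>C[C:9](O)([CH2:4][NH2:6])[CH:1]1O[CH:7]1C`. C1-C7, C9-C4 and N6-H7 form, and C7-H7 breaks. C4-N6 drops to a single bond, and so does C9-C1.

Now look at what that does to the atoms. On the left, C9 carries a methyl group and a hydroxyl group, and C1 carries an oxygen whose other neighbour is C7, the carbon of the ethyl group that bears H7. The second molecule is the small imine, with N6 doubly bonded to C4. On the right, C1, C7 and that oxygen make a three-membered ring. C4 has become a methylene carbon between C9 and N6, and N6 has become an amino nitrogen bearing the former H7. We have a hydrogen passing from carbon to nitrogen, a ring closing and a new link between two carbons, all on one line of the board, with one saddle point to cross.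

The calculation locates that saddle point and the minima on both sides at B3LYP-D3(BJ)/def2-SVP, and at the saddle point the reacting atoms form a ring of six atoms. Every other level we take up here is a single point on those geometries.

So what do we want to ask? How high does the saddle point stand above the two separated molecules? And how far does that number differ from one level to the next?

What follows is electronic energy at B3LYP-D3(BJ)/def2-SVP in the gas phase wherever nothing else is named, with each barrier counted from the separated molecules. Starting there, the calculation gives a 55.6 kcal/mol barrier in electronic energy above the separated molecules at B3LYP-D3(BJ)/def2-SVP in the gas phase.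

Now we keep the basis set of the optimisation and take the first single point. This one comes out as a 62.7 kcal/mol barrier in electronic energy above the separated molecules at B3LYP/def2-SVP//B3LYP-D3(BJ)/def2-SVP in the gas phase. Going from B3LYP-D3(BJ)/def2-SVP to B3LYP/def2-SVP//B3LYP-D3(BJ)/def2-SVP, in electronic energy in the gas phase, raises the barrier, counted from the separated molecules, by 7.0 kcal/mol.

Two single points remain, each with another functional and another basis set. The next of them carries a 61.2 kcal/mol barrier in electronic energy above the separated molecules at M06-2X/def2-TZVP//B3LYP-D3(BJ)/def2-SVP in the gas phase. Going from B3LYP-D3(BJ)/def2-SVP to M06-2X/def2-TZVP//B3LYP-D3(BJ)/def2-SVP, in electronic energy in the gas phase, raises the barrier, counted from the separated molecules, by 5.5 kcal/mol.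

The last of them shows a 62.8 kcal/mol barrier in electronic energy above the separated molecules at ωB97M-V/def2-TZVP//B3LYP-D3(BJ)/def2-SVP in the gas phase. Going from B3LYP-D3(BJ)/def2-SVP to ωB97M-V/def2-TZVP//B3LYP-D3(BJ)/def2-SVP, in electronic energy in the gas phase, raises the barrier, counted from the separated molecules, by 7.1 kcal/mol.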